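One group is all that separates these two reactions: the methoxy group on the carbonyl carbon of `C=[N+](C)[N-]C(=O)OC` is a trifluoromethyl group in `C=[N+](C)[N-]C(=O)C(F)(F)F`. Both meet the same alkyne, `C#Cc1ccc(Cl)cc1`. With labels on the reacting atoms, the methoxy member is drawn as `COC(=O)[N-:8][N+:9](C)=[CH2:7].Clc1ccc([C:2]#[CH:3])cc1>>COC(=O)[N:8]1[N:9](C)[CH2:7][CH:3]=[C:2]1c1ccc(Cl)cc1`, and the trifluoromethyl member as `C[N+:9](=[CH2:7])[N-:8]C(=O)C(F)(F)F.Clc1ccc([C:2]#[CH:3])cc1>>C[N:9]1[CH2:7][CH:3]=[C:2](c2ccc(Cl)cc2)[N:8]1C(=O)C(F)(F)F`.

Two bonds form. C7-C3 joins the methylene end to the alkyne carbon that bears hydrogen, and N8-C2 joins the nitrogen with the carbonyl group to the alkyne carbon that bears the chlorinated ring. C7-N9 drops to a single bond, and C2-C3 drops from a triple to a double bond. The product is a five-membered ring with two neighbouring nitrogens.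

Where does the changed group sit? It stands on no reacting atom. The carbonyl carbon that carries it is bonded to N8, and N8 gains a bond in this step. That one carbon is all that lies between the group and N8.

Two things are open for anyone planning this reaction. What does the swap do to the barrier? And does it reach only the bond at N8, or also C7-C3 at the other end of the molecule?

For the energies that answer this, energies are given in electronic energy at ωB97M-V/def2-TZVP//B3LYP-D3(BJ)/def2-SVP in the gas phase and a barrier is counted from the separated molecules, unless something else is named. In the calculation, with the group swapped, from the methoxy member to the trifluoromethyl member the barrier in electronic energy above the separated molecules at ωB97M-V/def2-TZVP//B3LYP-D3(BJ)/def2-SVP in the gas phase goes up by 2.0 kcal/mol, from 8.4 kcal/mol to 10.4 kcal/mol.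

Now the transition state of each member. N8-C2 is the new bond at the nitrogen carrying the carbonyl group, and the inspection starts there. N8-C2 at the transition state of the methoxy member, 2.64 Å, is shorter than that bond at the transition state of the trifluoromethyl member, 2.93 Å. To follow how far a bond has come, note that the bond orders are of Wiberg's kind, in the IAO basis, at B3LYP-D3(BJ)/def2-SVP. On that measure, the share of its change in bond order that N8-C2 has made at the transition state of the trifluoromethyl member, 8%, is smaller than that at the transition state of the methoxy member, 14%.

At the other end stands C7-C3, the new bond between the methylene end and the alkyne. C7-C3 at the transition state of the methoxy member, 2.09 Å, is longer than that bond at the transition state of the trifluoromethyl member, 2.00 Å. Its progress comes next: the share of its change in bond order that C7-C3 has made at the transition state of the methoxy member, 38%, and that at the transition state of the trifluoromethyl member, 42%, are about the same.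

Which of the two new bonds has come further in each member? At the transition state of the methoxy member, N8-C2 is less advanced than C7-C3. In the other member, at the transition state of the trifluoromethyl member, N8-C2 is less advanced than C7-C3.

Where on the path does the saddle point sit? The transition state is early in both members.

The step ends at the ring, and there the reaction energy in electronic energy between the separate, relaxed molecules of the two sides at ωB97M-V/def2-TZVP//B3LYP-D3(BJ)/def2-SVP in the gas phase for the methoxy member, -61.5 kcal/mol, is lower than that for the trifluoromethyl member, -58.3 kcal/mol.

The calculation also has barriers from the method used for the geometries, and there the barrier in electronic energy above the separated molecules at B3LYP-D3(BJ)/def2-SVP in the gas phase for the methoxy member, 1.9 kcal/mol, and that for the trifluoromethyl member, 2.0 kcal/mol, are about the same.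

Does the C7-C3 distance at the transition state go along with the barrier here?

In this pair the lower barrier in electronic energy above the separated molecules at ωB97M-V/def2-TZVP//B3LYP-D3(BJ)/def2-SVP in the gas phase goes with the longer C7-C3 distance at the transition state.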